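Reading the drawing `O=[C:7]=[C:3](Cl)Cl.CCC(=O)[C:2]#[C:1]CC>>CCC(=O)[C:2]1=[C:1](CC)[C:7](=O)[C:3]1(Cl)Cl`, I need two new bonds, C3-C2 and C7-C1. In the same step C3-C7 drops to a single bond, and C1-C2 goes from a triple bond to a double bond. C3 carries the two chlorines, C7 carries the oxygen, C2 carries the ketone side chain and C1 carries the ethyl group. The product has a four-membered ring. The step drawn here, read from left to right, is a [2+2] cycloaddition of a ketene with an alkyne to a cyclobutenone.

I want one figure to plan around, and that raises three questions. How high is the climb to the saddle point? How does that figure move as I go from bare electronic energy through enthalpy to free energy? And what happens when the same structures are handed to other methods?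

Unless the sentence names something else, read every energy as electronic energy at ωB97M-V/def2-TZVP on geometries from B3LYP-D3(BJ)/def2-SVP in the gas phase and every barrier as measured from the separated molecules. My starting point from the calculation is a barrier that comes to 15.1 kcal/mol above the separated molecules, in electronic energy at ωB97M-V/def2-TZVP//B3LYP-D3(BJ)/def2-SVP in the gas phase.

Zero-point energy is the vibrational energy that a molecule keeps even at absolute zero. With that term included, the step has a barrier that comes to 15.6 kcal/mol above the separated molecules, in electronic energy with zero-point energy at ωB97M-V/def2-TZVP//B3LYP-D3(BJ)/def2-SVP in the gas phase. The barrier, counted from the separated molecules, moves by 0.5 kcal/mol when electronic energy with zero-point energy takes the place of electronic energy at B3LYP-D3(BJ)/def2-SVP in the gas phase: the two values count as about the same.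

Enthalpy comes next, and the step shows a barrier that comes to 15.3 kcal/mol above the separated molecules, in enthalpy at ωB97M-V/def2-TZVP//B3LYP-D3(BJ)/def2-SVP in the gas phase. The barrier, counted from the separated molecules, moves by 0.2 kcal/mol when enthalpy takes the place of electronic energy at B3LYP-D3(BJ)/def2-SVP in the gas phase: the two values count as about the same.

Now for the figure I usually plan a reaction around. The harmonic treatment yields a barrier that comes to 29.1 kcal/mol above the separated molecules, in free energy (harmonic, 1 atm) at ωB97M-V/def2-TZVP//B3LYP-D3(BJ)/def2-SVP in the gas phase. The barrier, counted from the separated molecules, rises by 14.0 kcal/mol when free energy (harmonic, 1 atm) takes the place of electronic energy at B3LYP-D3(BJ)/def2-SVP in the gas phase.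

The low modes can be handled another way, and the calculation then arrives at a barrier that comes to 29.6 kcal/mol above the separated molecules, in free energy (low modes after Grimme, 1 atm) at ωB97M-V/def2-TZVP//B3LYP-D3(BJ)/def2-SVP in the gas phase. The barrier, counted from the separated molecules, rises by 14.5 kcal/mol when free energy (low modes after Grimme, 1 atm) takes the place of electronic energy at B3LYP-D3(BJ)/def2-SVP in the gas phase.

The last switch on this side is the standard state. Back with harmonic modes, the step has a barrier that comes to 27.2 kcal/mol above the separated molecules, in free energy (harmonic, 1 M) at ωB97M-V/def2-TZVP//B3LYP-D3(BJ)/def2-SVP in the gas phase. The barrier, counted from the separated molecules, rises by 12.1 kcal/mol when free energy (harmonic, 1 M) takes the place of electronic energy at B3LYP-D3(BJ)/def2-SVP in the gas phase. With the Grimme treatment of the low modes, the figure is a barrier that comes to 27.7 kcal/mol above the separated molecules, in free energy (low modes after Grimme, 1 M) at ωB97M-V/def2-TZVP//B3LYP-D3(BJ)/def2-SVP in the gas phase. The barrier, counted from the separated molecules, rises by 12.6 kcal/mol when free energy (low modes after Grimme, 1 M) takes the place of electronic energy at B3LYP-D3(BJ)/def2-SVP in the gas phase.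

Now I hold the geometries still and change only the method behind the energy. With the saddle point and the minima on both sides kept as optimised at B3LYP-D3(BJ)/def2-SVP, the barrier in electronic energy above the separated molecules in the gas phase comes to 8.7 kcal/mol at B3LYP-D3(BJ)/def2-SVP, 7.1 kcal/mol at B3LYP-D3(BJ)/6-31G(d), 11.7 kcal/mol at B3LYP-D3(BJ)/def2-TZVP, 12.9 kcal/mol at M06-2X/6-31G(d) and 15.1 kcal/mol at ωB97M-V/def2-TZVP. Take each change on its own, beginning with a swap of basis set: going from B3LYP-D3(BJ)/def2-SVP to B3LYP-D3(BJ)/6-31G(d)//B3LYP-D3(BJ)/def2-SVP, in electronic energy in the gas phase, lowers the barrier, counted from the separated molecules, by 1.6 kcal/mol. A different swap of basis set gives another shift: going from B3LYP-D3(BJ)/def2-SVP to B3LYP-D3(BJ)/def2-TZVP//B3LYP-D3(BJ)/def2-SVP, in electronic energy in the gas phase, raises the barrier, counted from the separated molecules, by 3.0 kcal/mol. Changing functional and basis set at once, going from B3LYP-D3(BJ)/def2-SVP to M06-2X/6-31G(d)//B3LYP-D3(BJ)/def2-SVP, in electronic energy in the gas phase, raises the barrier, counted from the separated molecules, by 4.2 kcal/mol.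

Where does the step lead once both new bonds are in place? It has a reaction energy of -52.3 kcal/mol between the minima at the two ends of the path, in electronic energy at B3LYP-D3(BJ)/def2-SVP in the gas phase. The step has a reaction energy of -51.6 kcal/mol between the minima at the two ends of the path, in electronic energy at ωB97M-V/def2-TZVP//B3LYP-D3(BJ)/def2-SVP in the gas phase.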